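Which bonds are lost, and which change, when the ring in `CO[C:8]1=[C:5](C=O)[CH2:9][N:3]=[N:7][CH2:1]1>>CO[C:8]([C:5](C=O)=[CH2:9])=[CH2:1].[N:3]#[N:7]` gives up its two nitrogen atoms?

The step drawn here, read from left to right, is a retro-Diels-Alder loss of dinitrogen from a 3,6-dihydropyridazine to a diene.

A methoxy group sits on C8 and a formyl group on C5, the two ring carbons joined by the drawn double bond. C1 stands next to C8 and C9 next to C5; each of these is a methylene carbon bearing two hydrogens, with C1 bonded to N7 and C9 bonded to N3. The reactant `CO[C:8]1=[C:5](C=O)[CH2:9][N:3]=[N:7][CH2:1]1` is a single six-membered ring, and no atom in it carries a formal charge. The ring nitrogens bear no hydrogen and no other group, and a double bond joins them. The product side holds two separate molecules. One is the open-chain diene `[CH2:9]=[C:5](C=O)[C:8](=[CH2:1])OC`, with C1 and C9 as its methylene ends and C8 and C5 as its inner carbons. The other is dinitrogen `[N:3]#[N:7]`, built from N3 and N7. C9-N3 breaks, and C1-N7 breaks. No pair of atoms that is unbonded in the ring is bonded on the product side. C9-C5 rises to a double bond, and C8-C1 rises to a double bond. C5-C8 drops to a single bond. N7-N3 rises to a triple bond.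

A reaction energy is the difference between the separate, relaxed molecules of the two sides; all energies are electronic energies in the gas phase; one set of geometries, optimised at B3LYP-D3(BJ)/def2-SVP, serves both levels. This step's reaction energy is -31.2 kcal/mol at B3LYP-D3(BJ)/def2-SVP and -36.9 kcal/mol at B3LYP-D3(BJ)/def2-TZVP: the reaction energy shifts by -5.7 kcal/mol. In this class, with 345 steps counted, the shift has a median of -6.1 kcal/mol, eight of ten from -6.6 kcal/mol to -5.5 kcal/mol; this step, one of those counted, lies inside that span. As to a further step of the class, the reaction energy at B3LYP-D3(BJ)/def2-TZVP is estimated as the one at B3LYP-D3(BJ)/def2-SVP less 6.1 kcal/mol; the margin is 0.6 kcal/mol, that span's farthest reach from its median; the margin tells how well the one level can stand in for the other in this class, not how accurate either is. Applied to this step, the rule turns -31.2 kcal/mol into -37.3 kcal/mol (less 6.1 kcal/mol), against -36.9 kcal/mol at B3LYP-D3(BJ)/def2-TZVP, 0.4 kcal/mol away, inside the margin.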